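`Clc1ccc([CH:9]=[N+:1]=[N-:2])cc1.COC(=O)[C:6]#[C:3]C(F)(F)F`

Look at the two bonds you have to make, C9-C6 and N2-C3, in the reaction as drawn: `Clc1ccc([CH:9]=[N+:1]=[N-:2])cc1.COC(=O)[C:6]#[C:3]C(F)(F)F>>COC(=O)[C:6]1=[C:3](C(F)(F)F)[N:2]=[N:1][C@@H:9]1c1ccc(Cl)cc1`. As drawn, from left to right, this step is a 1,3-dipolar cycloaddition of a diazo compound to an alkyne.

What are you starting from? The first molecule, `Clc1ccc([CH:9]=[N+:1]=[N-:2])cc1`, has a diazo carbon, C9, that carries one hydrogen and a para-chlorophenyl ring. Follow its chain from C9 through N1 to N2, and you find a formal plus charge on N1 and a formal minus charge on N2. The second molecule, `COC(=O)[C:6]#[C:3]C(F)(F)F`, is an open-chain alkyne with its triple bond between C6 and C3. A methyl ester group sits on C6, and a trifluoromethyl group sits on C3.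

What stands on the other side? You have one molecule, `COC(=O)[C:6]1=[C:3](C(F)(F)F)[N:2]=[N:1][C@@H:9]1c1ccc(Cl)cc1`, and every atom of both starting molecules is in it. Its five-membered ring is made of C9, N1, N2, C3 and C6. Which end joins which? The diazo carbon C9 takes the ester-bearing C6, and the terminal nitrogen N2 takes the trifluoromethyl-bearing C3.

And the bonds you already had? C9-N1 drops to a single bond. C6-C3 drops to a double bond. What has become of the formal charges? N1 and N2 carry none on the product side. C9 now has four single bonds and is a stereocentre, drawn here as one enantiomer.

The class is one in which two molecules become one; the level is B3LYP-D3(BJ)/def2-SVP in the gas phase, for geometries and harmonic frequencies too; each reaction energy is the difference between the separate, relaxed molecules of the two sides: what the product side has, less what the reactant side has; each species counts as an ideal gas at 1 atm, 298.15 K. A correction of +18.8 kcal/mol leads from this step's reaction energy of -55.5 kcal/mol in electronic energy to -36.7 kcal/mol in free energy. The entropy term alone comes to +16.0 kcal/mol: the product is one molecule where two moved and turned freely, and that motion is now vibration; the remaining +2.8 kcal/mol of the correction comes from zero-point energy and thermal enthalpy. Over 22,021 computed steps of every class in which two molecules become one (up to 28 non-hydrogen atoms), the corrections have their median at +18.1 kcal/mol; +16.1 kcal/mol to +19.7 kcal/mol holds four in five; where no class is known, add 18.1 kcal/mol to the electronic reaction energy and keep a margin of 2.0 kcal/mol. The margin is too narrow for some kinds of joining, though, whose correction is only about 15 kcal/mol. Among 479 counted steps of this class the median correction is +17.6 kcal/mol; +15.8 kcal/mol to +19.3 kcal/mol holds four in five; this step's own correction lies inside that range. The reaction energy in free energy of a further step of this class is estimated by its electronic reaction energy plus 17.6 kcal/mol, the margin being 1.8 kcal/mol (how far that range reaches from its median); a margin here is on the correction alone, not on the reaction energy's own accuracy. Here the rule by the count of molecules yields -37.4 kcal/mol and the calculation -36.7 kcal/mol: a gap of 0.7 kcal/mol, inside that rule's margin of 2.0 kcal/mol. Worked with the class's median, -55.5 kcal/mol plus 17.6 kcal/mol comes to -37.9 kcal/mol, 1.2 kcal/mol from the computed -36.7 kcal/mol, inside the class's margin of 1.8 kcal/mol; here the coarser rule comes nearer.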